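`N[C:4](=[O:2])[C:1](=[O:5])[CH3:6]`

Two bonds carry this step: C6-H6 breaks and O2-H6 forms, so that one hydrogen of the methyl carbon C6 ends on the amide oxygen O2. The reactant `N[C:4](=[O:2])[C:1](=[O:5])[CH3:6]` holds two carbonyl groups side by side, the amide carbon C4 joined directly to the ketone carbon C1, and C1 bears the methyl group. In the product `N[C+:4]([OH:2])[C:1]([O-:5])=[CH2:6]` the drawn structure has changed around the whole chain of reacting atoms. C4-O2 drops to a single bond, and O2 is now a hydroxyl oxygen on a carbon drawn with a positive formal charge. C6-C1 rises to a double bond, which leaves C6 as a terminal methylene end. C1-O5 drops to a single bond, and O5 is drawn with a negative formal charge. The whole reaction reads `N[C:4](=[O:2])[C:1](=[O:5])[CH3:6]>>N[C+:4]([OH:2])[C:1]([O-:5])=[CH2:6]`.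

The saddle point and the minima on both sides of it were optimised at B3LYP-D3(BJ)/def2-SVP; each further level enters as a single point on those geometries. Three questions are open for this case. How high is the barrier for moving H6 from C6 to O2? What does each of the other levels give for it, and for the energy of the charge-separated product? What is the size of each shift against the level of the geometries?

On conventions, what follows is electronic energy at B3LYP-D3(BJ)/def2-SVP in the gas phase wherever nothing else is named, with each barrier counted from the minimum at the reactant end of the path. For the hydrogen transfer, on the geometries optimised at B3LYP-D3(BJ)/def2-SVP, the saddle point's and those of the minima on both sides, the barrier in electronic energy above the minimum at the reactant end of the path in the gas phase comes to 47.1 kcal/mol at B3LYP-D3(BJ)/def2-SVP, 47.5 kcal/mol at B3LYP/def2-SVP, 48.4 kcal/mol at M06-2X/def2-TZVP and 48.3 kcal/mol at ωB97M-V/def2-TZVP.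

The reaction energies are taken in the same order of levels. The calculation places the product at a reaction energy in electronic energy between the minima at the two ends of the path at B3LYP-D3(BJ)/def2-SVP in the gas phase that comes to 41.0 kcal/mol. With the dispersion term left out, the result is a reaction energy in electronic energy between the minima at the two ends of the path at B3LYP/def2-SVP//B3LYP-D3(BJ)/def2-SVP in the gas phase that comes to 41.3 kcal/mol. The next level yields a reaction energy in electronic energy between the minima at the two ends of the path at M06-2X/def2-TZVP//B3LYP-D3(BJ)/def2-SVP in the gas phase that comes to 40.1 kcal/mol. The remaining level returns a reaction energy in electronic energy between the minima at the two ends of the path at ωB97M-V/def2-TZVP//B3LYP-D3(BJ)/def2-SVP in the gas phase that comes to 41.2 kcal/mol.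

The shifts of the barrier come next. As for dispersion, at B3LYP-D3(BJ)/def2-SVP, in electronic energy, the D3(BJ) dispersion term moves the barrier, counted from the minimum at the reactant end of the path, by 0.4 kcal/mol, which counts as about the same. In electronic energy in the gas phase, the change from B3LYP-D3(BJ)/def2-SVP to M06-2X/def2-TZVP//B3LYP-D3(BJ)/def2-SVP raises the barrier, counted from the minimum at the reactant end of the path, by 1.3 kcal/mol. In electronic energy in the gas phase, the change from B3LYP-D3(BJ)/def2-SVP to ωB97M-V/def2-TZVP//B3LYP-D3(BJ)/def2-SVP raises the barrier, counted from the minimum at the reactant end of the path, by 1.2 kcal/mol.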